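The bonds in question in `c1ccc2[n+](C)c3c4c(c[c:7]c(c4)N(C(C)=O)C[CH:5]=[CH2:9])[n-]c3cc2c1>>O=C(C)N1c2cc3c([n-]c4c3[n+](C)c3c(cccc3)c4)c[c:7]2[C@@H:5]([CH2:9])C1` are C5-C7 and C9-C5. C5-C7 forms, and C9-C5 becomes a single bond. The drawing shows no bond that breaks.

As drawn, the step is a five-membered ring closure by an aryl radical onto an allyl group.

What sits on the reacting atoms? C7 is a ring carbon that carries the unpaired electron, and its neighbour in the ring bears a nitrogen. That nitrogen also carries an acetyl group and the allyl chain, whose methylene group joins it to C5. Elsewhere in the fused ring system stand a negatively charged nitrogen and a positively charged, methylated nitrogen.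

Which carbon of the double bond takes the new bond? As drawn, it is C5, the inner one. C9, the terminal methylene carbon, stays outside the new ring and carries the unpaired electron in the product.

How close do C5 and C7 stand at the saddle point, and how long is C9-C5 there? The computation returns C5-C7 at 2.39 Å at the saddle, with C9-C5 measuring 1.34 Å at the saddle.

What do the two flanking structures show for comparison? The open-chain structure has C9-C5 measuring 1.32 Å at the reactant end of the path. The ring-closed structure has C5-C7 measuring 1.52 Å at the end of the path, with C9-C5 measuring 1.48 Å at the product end of the path.

How high is the barrier, then? For the energies, the zero is the reactant-side minimum, in gas-phase free energy (298 K, 1 atm, Grimme's treatment of low modes). The origin of both geometries and energies is the neural network potential OrbMol v2. In the calculation the step faces a 2.4 kcal/mol barrier. The path was traced from one starting conformer.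

Where does the step finish? Computed, it has a reaction energy that comes to -36.1 kcal/mol from one end of the path to the other. The potential approximates ωB97M-V with def2-TZVPD.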